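Which bonds change in the step drawn here, and what barrier does the step have?

Read off the drawing `COC[C:1]#[N+:8][N-:9][C:7](C)=[O:2]>>COC[c:1]1[n:8][n:9][c:7](C)[o:2]1`, a methoxymethyl group sits on C1 and a methyl group sits on C7. As drawn, from left to right, this step is a ring closure of an N-acyl nitrile imine to a 1,3,4-oxadiazole.

In the reactant `COC[C:1]#[N+:8][N-:9][C:7](C)=[O:2]`, the reacting atoms form an open chain that runs C1, N8, N9, C7, O2. C1 holds the methylene end of the methoxymethyl group and is triple-bonded to N8. N8 bears the formal positive charge and N9 the formal negative charge, and a single bond joins these two nitrogens. N9 is also bonded to C7, the carbonyl carbon of the acetyl group, and C7 carries a double bond to O2. O2 is the end of the chain and has no other partner. The ether oxygen of the methoxymethyl group stands outside this chain and takes no part in the bond changes.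

The two ends of the chain, C1 and O2, must join. One bond forms, C1-O2, and it closes the ring. The product `COC[c:1]1[n:8][n:9][c:7](C)[o:2]1` is a five-membered ring of two carbons, two nitrogens and one oxygen. Drawn with alternating bonds, this ring has a double bond in place of the triple bond C1-N8. N9-C7 gains double-bond character, and C7-O2 drops to a single bond. O2 now bridges C1 and C7, C1 and C7 keep their methoxymethyl and methyl groups, and neither nitrogen carries a formal charge.

The geometries come from B3LYP-D3(BJ)/def2-SVP; the barriers, electronic energies in the gas phase, count from the reactant at its lowest located minimum. At B3LYP/def2-SVP this step's barrier is 7.2 kcal/mol, at B3LYP-D3(BJ)/def2-SVP 6.7 kcal/mol: a move by -0.5 kcal/mol. Over 97 steps of the class, computed alike, that change has a median of -1.1 kcal/mol; its middle eight tenths run from -1.2 kcal/mol to -0.8 kcal/mol: this step lies over the upper end of that span. What to allow for on a next step of this class computed alike: 0.3 kcal/mol around the barrier at B3LYP/def2-SVP with the class's median added, as in eight of ten or more of these steps. This step's own sum, 6.1 kcal/mol, misses its barrier at B3LYP-D3(BJ)/def2-SVP by 0.6 kcal/mol: more than the allowance; without the median added the miss is 0.5 kcal/mol; this step is itself among the 97 steps counted.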